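How high is the barrier of this step, and how far does the number differ from level to level?

Let us take it slowly, starting with the drawing: `C[C:7]#[N+:1][N-:2]/[C:5](C)=[N:3]/c1ccccc1>>C[c:7]1[n:1][n:2][c:5](C)[n:3]1-c1ccccc1`. On the left, C7 carries a methyl group and is joined to N1 by a triple bond. N1 bears the positive formal charge, and its neighbour N2 bears the negative one. N2 is bonded to C5, which carries another methyl group and is double-bonded to N3. N3 carries the phenyl ring. On the right, the methyl groups are still on C7 and C5, and the phenyl ring is still on N3. The new bond is C7-N3: it forms and closes a five-membered ring of C7, N1, N2, C5 and N3. As drawn, from left to right, this step is a ring closure of an N-imidoyl nitrile imine to a 4H-1,2,4-triazole.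

Two questions stay open. How high does the saddle point lie above the reactant, and what reaction energy belongs to the step? And what do other levels give for those two quantities?

The saddle point and the minima on both sides were optimised at B3LYP-D3(BJ)/def2-SVP. Every other level below is a single point on those geometries. The level is B3LYP-D3(BJ)/def2-SVP in the gas phase and the energies are given in electronic energy, unless something else is named; a barrier is counted from the reactant at its lowest located minimum.

Begin with the level of the geometry itself, where the step has a barrier of 5.0 kcal/mol in electronic energy above the reactant at its lowest located minimum at B3LYP-D3(BJ)/def2-SVP in the gas phase. The same step carries a reaction energy in electronic energy between the separate, relaxed molecules of the two sides at B3LYP-D3(BJ)/def2-SVP in the gas phase that comes to -52.0 kcal/mol.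

What of B3LYP/def2-SVP, on those same geometries? The calculation arrives at a barrier of 6.3 kcal/mol in electronic energy above the reactant at its lowest located minimum at B3LYP/def2-SVP//B3LYP-D3(BJ)/def2-SVP in the gas phase. For the two sides of the step it has a reaction energy in electronic energy between the separate, relaxed molecules of the two sides at B3LYP/def2-SVP//B3LYP-D3(BJ)/def2-SVP in the gas phase that comes to -49.3 kcal/mol. Set against B3LYP-D3(BJ)/def2-SVP, B3LYP/def2-SVP//B3LYP-D3(BJ)/def2-SVP raises the barrier, counted from the reactant at its lowest located minimum, by 1.3 kcal/mol, both in electronic energy in the gas phase.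

Now the basis set changes: what of B3LYP-D3(BJ)/6-31G(d)? The saddle point here carries a barrier of 4.0 kcal/mol in electronic energy above the reactant at its lowest located minimum at B3LYP-D3(BJ)/6-31G(d)//B3LYP-D3(BJ)/def2-SVP in the gas phase. Beside it stands a reaction energy in electronic energy between the separate, relaxed molecules of the two sides at B3LYP-D3(BJ)/6-31G(d)//B3LYP-D3(BJ)/def2-SVP in the gas phase that comes to -54.9 kcal/mol. Set against B3LYP-D3(BJ)/def2-SVP, B3LYP-D3(BJ)/6-31G(d)//B3LYP-D3(BJ)/def2-SVP moves the barrier, counted from the reactant at its lowest located minimum, by 1.0 kcal/mol, which counts as about the same, both in electronic energy in the gas phase.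

Then a second functional enters, with one basis set after the other. What of M06-2X/6-311+G(d,p)? The step shows a barrier of 5.4 kcal/mol in electronic energy above the reactant at its lowest located minimum at M06-2X/6-311+G(d,p)//B3LYP-D3(BJ)/def2-SVP in the gas phase. Its two sides have a reaction energy in electronic energy between the separate, relaxed molecules of the two sides at M06-2X/6-311+G(d,p)//B3LYP-D3(BJ)/def2-SVP in the gas phase that comes to -56.4 kcal/mol. Set against B3LYP-D3(BJ)/def2-SVP, M06-2X/6-311+G(d,p)//B3LYP-D3(BJ)/def2-SVP moves the barrier, counted from the reactant at its lowest located minimum, by 0.4 kcal/mol, which counts as about the same, both in electronic energy in the gas phase.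

And what of M06-2X/def2-TZVP? Here the step has a barrier of 6.1 kcal/mol in electronic energy above the reactant at its lowest located minimum at M06-2X/def2-TZVP//B3LYP-D3(BJ)/def2-SVP in the gas phase. With it goes a reaction energy in electronic energy between the separate, relaxed molecules of the two sides at M06-2X/def2-TZVP//B3LYP-D3(BJ)/def2-SVP in the gas phase that comes to -55.1 kcal/mol. Set against B3LYP-D3(BJ)/def2-SVP, M06-2X/def2-TZVP//B3LYP-D3(BJ)/def2-SVP raises the barrier, counted from the reactant at its lowest located minimum, by 1.1 kcal/mol, both in electronic energy in the gas phase.

Finally a third functional: what of ωB97M-V/def2-TZVP? The calculation arrives at a barrier of 3.9 kcal/mol in electronic energy above the reactant at its lowest located minimum at ωB97M-V/def2-TZVP//B3LYP-D3(BJ)/def2-SVP in the gas phase. For the two sides it has a reaction energy in electronic energy between the separate, relaxed molecules of the two sides at ωB97M-V/def2-TZVP//B3LYP-D3(BJ)/def2-SVP in the gas phase that comes to -59.3 kcal/mol. Set against B3LYP-D3(BJ)/def2-SVP, ωB97M-V/def2-TZVP//B3LYP-D3(BJ)/def2-SVP lowers the barrier, counted from the reactant at its lowest located minimum, by 1.1 kcal/mol, both in electronic energy in the gas phase.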